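`C/[N+:3]([O-:2])=[CH:6]/c1cccs1.N#C/[CH:4]=[CH:5]/C#N`

Let us begin with what stays the same in both reactions. The alkene is `N#C/[CH:4]=[CH:5]/C#N` each time, with one cyano group on C4 and another on C5. Its partner each time has C6 doubly bonded to N3, and N3 carries a methyl group and O2. You can read everything off the two drawings, first the 2-thienyl case, `C/[N+:3]([O-:2])=[CH:6]/c1cccs1.N#C/[CH:4]=[CH:5]/C#N>>C[N:3]1[O:2][C@H:5](C#N)[C@@H:4](C#N)[C@@H:6]1c1cccs1`, and then the methyl case, `C/[CH:6]=[N+:3](/C)[O-:2].N#C/[CH:4]=[CH:5]/C#N>>C[C@H:6]1[N:3](C)[O:2][C@@H:5](C#N)[C@@H:4]1C#N`. What has to happen? C6-C4 forms, O2-C5 forms, C6-N3 drops to a single bond and C4-C5 drops to a single bond. Count the atoms of the new ring in the product: N3, O2, C5, C4 and C6, a ring of five.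

Now for the one difference. The group on C6 is 2-thienyl in one reaction and methyl in the other. C6 gains a bond in this step, and you will see that the group stands directly on that reacting atom. N3 lies between C6 and O2, the atom that gains the other new bond. That leaves you with two questions. What does the swap do to the barrier? And at the transition state, which of the two new bonds shows a difference, the one at C6 or the one at O2?

Take the energies to begin with: the level is ωB97M-V/def2-TZVP//B3LYP-D3(BJ)/def2-SVP in the gas phase, the energies are given in electronic energy and a barrier is counted from the complex of the two partners, unless something else is named. In the calculation, from the methyl member to the 2-thienyl member the barrier in electronic energy above the complex of the two partners at ωB97M-V/def2-TZVP//B3LYP-D3(BJ)/def2-SVP in the gas phase goes up by 5.7 kcal/mol, from 13.9 kcal/mol to 19.6 kcal/mol.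

Turn now to the transition states, and look at each bond in turn. Before we do, one word on terms: by bond order is meant the Wiberg bond order in the IAO basis, at B3LYP-D3(BJ)/def2-SVP. Take C6-C4, the new bond at the atom that bears the changed group. How do the two members compare there? The two members are about the same in the C6-C4 distance and the share of its change in bond order that C6-C4 has made, all at the transition state.

Then O2-C5. How long is it at the saddle point? O2-C5 at the transition state of the 2-thienyl member, 1.90 Å, is shorter than that bond at the transition state of the methyl member, 2.01 Å. How far has it come in bond order? The share of its change in bond order that O2-C5 has made at the transition state of the methyl member, 42%, is smaller than that at the transition state of the 2-thienyl member, 52%. Within the 2-thienyl member, how do the two new bonds stand to each other? At the transition state of the 2-thienyl member, O2-C5 and C6-C4 are about equally far along. And where on the path does the saddle point sit? The transition state is central in both members.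

Where does the step end, once the ring has closed? By the calculation, the reaction energy in electronic energy between the minima at the two ends of the path at ωB97M-V/def2-TZVP//B3LYP-D3(BJ)/def2-SVP in the gas phase for the methyl member, -20.7 kcal/mol, is lower than that for the 2-thienyl member, -11.6 kcal/mol.

You also have two further barriers to set beside the first pair. The methyl member has a barrier of 12.4 kcal/mol in electronic energy above the complex of the two partners at B3LYP-D3(BJ)/def2-SVP in the gas phase for the methyl member. The 2-thienyl member has a barrier of 20.8 kcal/mol in electronic energy above the complex of the two partners at B3LYP-D3(BJ)/def2-SVP in the gas phase for the 2-thienyl member.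

Now back to the transition states: how does the O2-C5 distance go with the barrier in this pair?

In this pair the lower barrier in electronic energy above the complex of the two partners at ωB97M-V/def2-TZVP//B3LYP-D3(BJ)/def2-SVP in the gas phase goes with the longer O2-C5 distance at the transition state.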